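Which bonds have to be made and broken in `CC(C)/[CH:1]=[S+:2]/[O-:3].C/[CH:6]=[CH:8]\OC(F)(F)F>>CC(C)[C@@H:1]1[S:2][O:3][C@@H:6](C)[C@H:8]1OC(F)(F)F`? Two bonds form: C1-C8, a new carbon-carbon bond, and O3-C6, a new carbon-oxygen bond. No bond is lost outright. C1-S2 drops to a single bond. C8-C6 drops to a single bond. S2-O3 is drawn as a single bond on both sides of the arrow.

The step drawn here, read from left to right, is a 1,3-dipolar cycloaddition of a sulfine (a thiocarbonyl oxide) to an alkene.

What does each molecule bring to the step? The sulfine `CC(C)/[CH:1]=[S+:2]/[O-:3]` brings a chain of three reacting atoms, C1, S2 and O3. C1 is joined to S2 by a double bond, and S2 is joined to O3 by a single bond. S2 carries a formal positive charge and O3 a formal negative charge. The alkene `C/[CH:6]=[CH:8]\OC(F)(F)F` brings two reacting atoms, C6 and C8, joined by a double bond and uncharged as drawn.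

What stands on the reacting atoms? C1 bears one hydrogen and an isopropyl group, attached through the branching carbon of that group. S2 and O3 bear no substituent: S2 is bonded to C1 and O3 alone, and O3 to S2 alone. C6 bears one hydrogen and a methyl group. C8 bears one hydrogen and a trifluoromethoxy group, attached through its oxygen. The methyl and trifluoromethoxy groups are drawn cis across the C8-C6 double bond.

Which end of the alkene goes to which end of the sulfine? C1 bonds to C8, so the carbon with the isopropyl group joins the carbon with the trifluoromethoxy group. O3 bonds to C6, the carbon with the methyl group.

What is the product? The atoms C1, S2, O3, C6 and C8 make up a five-membered ring, and the drawn product is neutral, with no formal charge left on S2 or O3. Going round the ring, S2 lies between C1 and O3, O3 between S2 and C6, and C8 between C6 and C1. Each of the three ring carbons keeps one hydrogen and its one group, and each is drawn as a stereocentre.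

And the shape of the transition state? At the saddle point the reacting atoms form a ring of five atoms, and the transition state is exo.

How far a bond has come means the share that it has made of its change in Wiberg bond order between the path's two ends; energies are electronic, at B3LYP-D3(BJ)/def2-SVP, in the gas phase, counted from the complex of the two partners. 19.0 kcal/mol is the barrier, -35.6 kcal/mol the reaction energy. At the saddle point C1-C8 measures 2.19 Å (bond order 0.38) and O3-C6 measures 2.16 Å (bond order 0.32).

The 299 steps of its class, computed alike, have a median of 37% for how far the two forming bonds have come at the saddle point, and eight of ten lie between 33% and 39%; here it is 36% on the mean: this step lies inside that span. Cut in two at their median reaction energy, -30.6 kcal/mol, these steps part so: the more downhill half has its saddle points at a median of 36%, the other half at 38%: in this class the bonds have come less far at the saddle points of the more downhill steps; this step is of the more downhill half. Three classes, computed alike and ordered by their median reaction energies, each with that median and, behind it, the median of how far the bonds have come at its saddle points: a 1,3-dipolar cycloaddition of an azomethine imine to an alkene, 120 steps: -37.5 kcal/mol, 31%; this step's class, 299 steps: -30.6 kcal/mol, 37%; a [1,5]-sigmatropic shift of a silyl group around a cyclopentadiene ring, 152 steps: +1.4 kcal/mol, 51%. On a next step of this step's class allow for 4 points to either side of the class's median: eight of ten or more of its steps lie within that; less far the more downhill that next step is. The def2-SVP basis is too small for the bonds of oxidised sulfur. With the geometries unchanged, a better level, ωB97M-V/def2-TZVP, gives this step a barrier of 26.1 kcal/mol and a reaction energy of -31.7 kcal/mol. At ωB97M-V/def2-TZVP the median reaction energy for this step's class would be about -27 kcal/mol in place of -30.6 kcal/mol.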